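On the left of `[CH:7]#[CH:5].CC(C)O[BH:3]OC(C)C>>CC(C)O[B:3](OC(C)C)[CH:7]=[CH2:5]`, the boron B3 carries two isopropoxy groups, each bound through its oxygen, and one hydrogen, H3. Its partner `[CH:7]#[CH:5]` is acetylene: C7 and C5 are joined by a triple bond, and each carbon carries one hydrogen. The step drawn here, read from left to right, is a hydroboration of an alkyne by a free monomeric borane, boron and hydrogen adding to one side over four centres. The borane brings its boron and H3 to the reaction, and the alkyne brings C7 and C5. Two bonds form: C7-B3 joins the carbon C7 to boron, and C5-H3 puts the hydrogen on the other carbon. One bond breaks, B3-H3, the link that held that hydrogen on boron. The triple bond C7-C5 is a double bond in the drawn product. The two alkyne carbons are alike as drawn, so either end taking boron gives the same molecule. What is new in the product `[CH2:5]=[CH:7][B:3](OC(C)C)OC(C)C` is this: C7 now bears boron, one hydrogen and the double bond to C5, and C5 bears two hydrogens, its own and the former H3. Boron now holds two oxygens and a carbon. The two barriers told here count from the separated molecules; in this class two molecules meet at the saddle point; all at B3LYP-D3(BJ)/def2-SVP in the gas phase, the geometries and harmonic frequencies too. The energy that vibrations keep at absolute zero, the zero-point energy, differs between starting point and saddle point: that difference is added to the electronic barrier. +0.2 kcal/mol: that is the correction of this step, whose barrier is 32.9 kcal/mol in electronic energy and 33.1 kcal/mol with zero-point energy. Four in five of 76 counted steps of the class show a correction from +0.1 kcal/mol to +2.2 kcal/mol, median +1.8 kcal/mol; this step's correction lies inside that range. For a further step of the class: its electronic barrier plus 1.8 kcal/mol, margin 1.7 kcal/mol: enough in at least four of five counted steps. Here: 32.9 kcal/mol plus 1.8 kcal/mol makes 34.7 kcal/mol, against 33.1 kcal/mol computed: 1.6 kcal/mol apart, inside the margin.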